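Here is the problem as it is set. We take `C[CH:1](C)/[C:6](CO)=[N:4]\[H].[NH:9]=[CH2:7]>>OC[C:6]#[N:4].C[CH:1](C)[CH2:7][NH2:9]` and ask how high the barrier is and what the reaction energy is. The answer is wanted in the following convention. The RGD1 data set reports no path followed from this saddle point at a DFT level; it assigned the saddle point to this reaction with a trained classifier. The saddle point and the energies are the set's: electronic energies at B3LYP-D3/TZVP in the gas phase, each side as the set optimised it, each molecule on its own. Ours, at B3LYP-D3(BJ)/def2-SVP on the set's geometries, are the bond orders (Wiberg, IAO basis) and the IAO charges.

We begin with the structures. In the reactant `[H]/[N:4]=[C:6](/CO)[CH:1](C)C` the isopropyl carbon C1 is bonded to the imine carbon C6, and N4 bears H4. The partner is `[CH2:7]=[NH:9]`, with C7 double-bonded to N9. In the products C1 sits on C7 and the former H4 on N9. So C1-C7 forms and N9-H4 forms, while C1-C6 breaks and H4-N4 breaks. The products are `N#CCO` and `CC(C)CN`. The reacting atoms close a ring of six atoms at the transition state.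

How high would we put the barrier from the drawing alone? The forecaster reasoned that the hydrogen handed between two nitrogens should be the easy part. It reasoned that the shift of a secondary alkyl carbon between two carbons should be the demanding part, and that the two partial carbon-carbon bonds should set the height. The forecaster thought the reaction energy would give no help, so the barrier was expected to be high. The forming carbon-carbon bond was expected to be long, and the hydrogen was expected to sit between the two nitrogens.

Now the computed saddle point. Its geometry has C1-C7 at 2.56 Å and N9-H4 at 1.07 Å and C1-C6 at 2.06 Å and H4-N4 at 1.63 Å at the transition state. On the carbon-carbon contact, the forecast of 2.20 Å for C1-C7 is 0.36 Å shorter than the calculated value. The forecast of 1.30 Å for N9-H4 is 0.23 Å longer than the calculated value. In bond orders, the bond order of C1-C7 at the transition state, 0.27, is smaller than that of N9-H4, 0.70, and the bond order of C1-C6 at the transition state, 0.46, is larger than that of H4-N4, 0.19.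

Next the energies. The calculation finds a barrier above the separate reactants that comes to 62.4 kcal/mol. As to that height, the blind forecast of 44.0 kcal/mol for the barrier lies 18.4 kcal/mol under the calculated value. Between the two sides we have a reaction energy that comes to -9.1 kcal/mol. At this level the reaction is downhill, which is more favourable than the forecaster's guess that the reaction energy would give no help. For the way back there is a reverse barrier above the separate products that comes to 71.5 kcal/mol.

In short: a barrier of 62.4 kcal/mol above the separate reactants at B3LYP-D3/TZVP; a reaction energy of -9.1 kcal/mol at B3LYP-D3/TZVP.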